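`CC[C:9](C)=[N+:5]=[N-:4].CS[CH:2]=[CH2:8]`

An ethyl group and a methyl group sit on C9, and a methylthio group sits on C2, in `CC[C:9](C)=[N+:5]=[N-:4].CS[CH:2]=[CH2:8]>>CC[C@:9]1(C)[N:5]=[N:4][CH2:8][C@H:2]1SC`. As drawn, from left to right, this step is a 1,3-dipolar cycloaddition of a diazo compound to an alkene.

What is each molecule? The diazo compound `CC[C:9](C)=[N+:5]=[N-:4]` is a chain of three atoms, C9, N5 and N4. C9 carries no hydrogen, N5 has a formal plus charge, and the terminal atom N4 has a formal minus charge. The alkene `[CH2:8]=[CH:2]SC` has two unlike ends. C2 carries one hydrogen and the sulfur of the methylthio group, while C8 is a methylene end with two hydrogens and no other group.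

Which atoms of the two molecules become joined? Each end of the three-atom chain meets one carbon of the alkene. C9 is joined to C2, so the carbon with the ethyl and methyl groups meets the carbon with the sulfur. N4 is joined to C8, the methylene end. Two bonds form: C9-C2 and N4-C8.

What becomes of the bonds already present? C9-N5 drops to a single bond. C2-C8 drops to a single bond. No bond breaks as drawn, and both nitrogen atoms remain in the molecule.

What is new in the product `CC[C@:9]1(C)[N:5]=[N:4][CH2:8][C@H:2]1SC`? A ring of five atoms has closed, and N5 and N4 carry no formal charge. C9 now bears four different groups, and so does C2, which keeps its hydrogen and its methylthio group. Both are drawn as stereocentres.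

The geometries come from B3LYP-D3(BJ)/def2-SVP; the barriers, electronic energies in the gas phase, count from the separated molecules. At B3LYP/def2-SVP this step's barrier is 21.0 kcal/mol, at B3LYP-D3(BJ)/def2-SVP 11.5 kcal/mol: a move by -9.5 kcal/mol. Its class, 633 steps computed alike, has a median of -8.4 kcal/mol for that change, with eight of ten from -10.2 kcal/mol to -6.8 kcal/mol: this step lies inside that span. In eight of ten or more of these steps the class's median, added to the barrier at B3LYP/def2-SVP, gave the barrier at B3LYP-D3(BJ)/def2-SVP to within 1.8 kcal/mol: on a next step of the class computed alike allow for that much. For this step too the sum came within the allowance: 12.6 kcal/mol, 1.1 kcal/mol from its barrier at B3LYP-D3(BJ)/def2-SVP.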